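Look at this step with me, class: `COC(OC)c1cc[c:4]([O:1]/[CH:2]=[N:9]/C)nc1>>COC(OC)c1cc[c:4]([N:9](C)[CH:2]=[O:1])nc1`.

Faced with these structures, the forecaster thought of an attack by N9 on the ring carbon C4. What can you read off the drawing yourself? C4 is the ring carbon next to the ring nitrogen, and it carries O1. O1 is joined to C2, and C2 is double-bonded to N9, which bears a methyl group. Further round, the ring carries a carbon with two methoxy groups. Going across the arrow, you see that C4-N9 forms and C4-O1 breaks, while O1-C2 rises to a double bond and C2-N9 drops to a single bond.

As drawn, from left to right, this step is a Chapman rearrangement.

What would the attack look like? The forecaster pictured C4-O1 stretching while N9 came in. It reasoned that C4, O1, C2 and N9 would form a cyclic transition state with both bonds partial. How high would the barrier be? The forecaster argued that the ring nitrogen beside C4 would take up negative charge during the addition, and that this would lower the barrier. It reasoned that the cyclic geometry and the disruption of the ring would still keep the barrier up. The forecaster expected a strong driving force from the carbonyl of the product. It concluded that such a step would have a central transition state. It expected C4-N9 to be a little longer than C4-O1, since the geometry would stretch both bonds at once.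

Now you can turn to the calculation. The saddle point carries a single imaginary frequency of 567i cm-1. What moves in that mode? In the motion across the saddle, of the stretching of the two forming and breaking bonds in the imaginary mode, C4-O1 makes up 58%.

Take the bond that breaks. The path opens with a C4-O1 distance of 1.38 Å at the reactant end of the path, and the optimised saddle point has a C4-O1 distance of 1.73 Å at the transition state. The forecast of 1.85 Å for C4-O1 proved 0.12 Å too long, which counts as a hit.

Next, the bond that forms. The path ends with a C4-N9 distance of 1.42 Å at the product end of the path, and the saddle point has a C4-N9 distance of 1.85 Å at the transition state. The forecast of 1.90 Å for C4-N9 proved 0.05 Å too long, which counts as a hit.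

What does the climb cost? Unless something else is named, an energy here is an electronic energy at ωB97M-V/def2-TZVP on geometries from B3LYP-D3(BJ)/def2-SVP in the gas phase and a barrier is counted from the reactant at its lowest located minimum. The calculation gives a 40.1 kcal/mol barrier in electronic energy above the reactant at its lowest located minimum at ωB97M-V/def2-TZVP//B3LYP-D3(BJ)/def2-SVP in the gas phase. The blind forecast of 32.0 kcal/mol for the barrier in electronic energy above the reactant at its lowest located minimum at ωB97M-V/def2-TZVP//B3LYP-D3(BJ)/def2-SVP in the gas phase proved 8.1 kcal/mol too low. Over the full step, the computed figure is a -21.1 kcal/mol reaction energy in electronic energy between the reactant and the product, each at its lowest located minimum at ωB97M-V/def2-TZVP//B3LYP-D3(BJ)/def2-SVP in the gas phase.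

Now follow the path itself: along the path the bonds change in one stage. How far have the bonds come at the saddle point? Charges are IAO charges and bond orders are Wiberg bond orders in the IAO basis, at B3LYP-D3(BJ)/def2-SVP. There you find C4-N9 with a bond order of 0.48 at the transition state and C4-O1 with a bond order of 0.53. Beside them stand O1-C2 with a bond order of 1.31 and C2-N9 with a bond order of 1.60. On average the two forming and breaking bonds stand at 45% of their change in bond order. The blind forecast that the transition state would be central holds: the transition state is central.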